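`CCC[C@@:9]1([N:6](C)C)[N:2]=[N:4]1`

Look at the drawing with me. The reactant holds a three-membered ring of one carbon and two nitrogens, and the two nitrogens share a double bond. The ring carbon, C9, carries two groups: a propyl chain and a dimethylamino group, attached through N6. Here is the step: `CCC[C@@:9]1([N:6](C)C)[N:2]=[N:4]1>>CCC[C:9][N:6](C)C.[N:2]#[N:4]`.

As drawn, from left to right, this step is a loss of dinitrogen from a diazirine to a carbene.

What has to happen? C9-N2 breaks and C9-N4 breaks. Then C9 keeps only the propyl chain and N6, while N2 and N4 leave as a molecule of their own. How high is the pass between the two ends? And when you quote one number for it, what kind of number are you quoting, and where does your count begin?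

Let us fix our terms: barriers are counted from the reactant at its lowest located minimum; unless something else is named they are given in electronic energy, in the gas phase, at ωB97M-V/def2-TZVP//B3LYP-D3(BJ)/def2-SVP. For the bare electronic energy, the calculation finds a barrier in electronic energy above the reactant at its lowest located minimum at ωB97M-V/def2-TZVP//B3LYP-D3(BJ)/def2-SVP in the gas phase that comes to 19.7 kcal/mol.

Now walk through the kinds of energy, one at a time. Take in the zero-point energy and you reach a barrier in electronic energy with zero-point energy above the reactant at its lowest located minimum at ωB97M-V/def2-TZVP//B3LYP-D3(BJ)/def2-SVP in the gas phase that comes to 18.0 kcal/mol. What about enthalpy? There you have a barrier in enthalpy above the reactant at its lowest located minimum at ωB97M-V/def2-TZVP//B3LYP-D3(BJ)/def2-SVP in the gas phase that comes to 18.3 kcal/mol. And free energy? Here the harmonic treatment yields a barrier in free energy (harmonic, 1 atm) above the reactant at its lowest located minimum at ωB97M-V/def2-TZVP//B3LYP-D3(BJ)/def2-SVP in the gas phase that comes to 17.7 kcal/mol. You can also see this as a shift: going from electronic energy to free energy (harmonic, 1 atm) at B3LYP-D3(BJ)/def2-SVP in the gas phase lowers the barrier, counted from the reactant at its lowest located minimum, by 2.0 kcal/mol.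

What happens to the soft vibrations? The treatment of low modes after Grimme gives each vibration an entropy between that of a harmonic oscillator and that of a free rotor, closer to the rotor the softer the vibration, while zero-point energy and enthalpy stay harmonic. With that treatment you arrive at a barrier in free energy (low modes after Grimme, 1 atm) above the reactant at its lowest located minimum at ωB97M-V/def2-TZVP//B3LYP-D3(BJ)/def2-SVP in the gas phase that comes to 17.5 kcal/mol.

Now switch the standard state. The harmonic route then gives a barrier in free energy (harmonic, 1 M) above the reactant at its lowest located minimum at ωB97M-V/def2-TZVP//B3LYP-D3(BJ)/def2-SVP in the gas phase that comes to 17.7 kcal/mol. The route through the low modes gives a barrier in free energy (low modes after Grimme, 1 M) above the reactant at its lowest located minimum at ωB97M-V/def2-TZVP//B3LYP-D3(BJ)/def2-SVP in the gas phase that comes to 17.5 kcal/mol.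

From where is all this counted? Up to now, the zero has been the reactant at its lowest located minimum. The end of the path offers a starting point of its own. Counted from there, you get a barrier in electronic energy above the minimum at the reactant end of the path at ωB97M-V/def2-TZVP//B3LYP-D3(BJ)/def2-SVP in the gas phase that comes to 19.7 kcal/mol.

Where does the step lead? The step shows a reaction energy of -17.1 kcal/mol in electronic energy between the minima at the two ends of the path at B3LYP-D3(BJ)/def2-SVP in the gas phase. It also shows a reaction energy of -22.5 kcal/mol in electronic energy between the minima at the two ends of the path at ωB97M-V/def2-TZVP//B3LYP-D3(BJ)/def2-SVP in the gas phase.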